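Notes to self on the ring closure `C=C(/[CH:5]=[CH:4]\O)[NH:9]C>>C=C1[CH-:5][C@@H:4](O)[N@@H+:9]1C`. Start with what is drawn. The reactant `C=C(/[CH:5]=[CH:4]\O)[NH:9]C` is an open chain. N9 carries a methyl group and one hydrogen, and it sits on the carbon that also holds the terminal methylene group. That same carbon is joined to C5. C5 is double-bonded to C4, and C4 bears the hydroxyl group. In the product `C=C1[CH-:5][C@@H:4](O)[N@@H+:9]1C` the nitrogen is bonded to C4 as well, so a four-membered ring is drawn, made of N9, C4, C5 and the methylene-bearing carbon. N9 is now drawn with a formal positive charge, C5 with a formal negative charge. The bond N9-C4 forms, and C4-C5 drops to a single bond. The methylene group stays outside the ring, and the hydroxyl group stays on C4.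

At the saddle point the reacting atoms form a ring of four atoms. The saddle point and the minima on both sides were optimised at B3LYP-D3(BJ)/def2-SVP; each other level is a single point on those geometries.

Open questions for these notes: how high is the barrier at the geometry's own level, what do the other three levels give for it, and by how much does each differ from the first? On conventions, what follows is electronic energy at B3LYP-D3(BJ)/def2-SVP in the gas phase wherever nothing else is named, with each barrier counted from the minimum at the reactant end of the path.

For the closure of N9 onto C4, the barrier in electronic energy above the minimum at the reactant end of the path in the gas phase, always with the saddle point and the minima on both sides as optimised at B3LYP-D3(BJ)/def2-SVP, comes to 64.2 kcal/mol at B3LYP-D3(BJ)/def2-SVP, 64.1 kcal/mol at B3LYP/def2-SVP, 63.6 kcal/mol at M06-2X/def2-TZVP and 61.8 kcal/mol at ωB97M-V/def2-TZVP.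

Next the energy difference between open chain and ring. The geometry's own level gives a 54.8 kcal/mol reaction energy in electronic energy between the minima at the two ends of the path at B3LYP-D3(BJ)/def2-SVP in the gas phase. Leaving out the dispersion term yields a 54.7 kcal/mol reaction energy in electronic energy between the minima at the two ends of the path at B3LYP/def2-SVP//B3LYP-D3(BJ)/def2-SVP in the gas phase. Then comes a 50.7 kcal/mol reaction energy in electronic energy between the minima at the two ends of the path at M06-2X/def2-TZVP//B3LYP-D3(BJ)/def2-SVP in the gas phase. The remaining single point yields a 50.1 kcal/mol reaction energy in electronic energy between the minima at the two ends of the path at ωB97M-V/def2-TZVP//B3LYP-D3(BJ)/def2-SVP in the gas phase.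

Now the shifts of the barrier, same order of levels. As for dispersion, at B3LYP-D3(BJ)/def2-SVP, in electronic energy, the D3(BJ) dispersion term moves the barrier, counted from the minimum at the reactant end of the path, by 0.1 kcal/mol, which counts as about the same. For the next level, going from B3LYP-D3(BJ)/def2-SVP to M06-2X/def2-TZVP//B3LYP-D3(BJ)/def2-SVP, in electronic energy in the gas phase, moves the barrier, counted from the minimum at the reactant end of the path, by 0.6 kcal/mol, which counts as about the same. Finally, going from B3LYP-D3(BJ)/def2-SVP to ωB97M-V/def2-TZVP//B3LYP-D3(BJ)/def2-SVP, in electronic energy in the gas phase, lowers the barrier, counted from the minimum at the reactant end of the path, by 2.4 kcal/mol.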